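`[F:1][C:8][F:5].CO[C:2]#[C:6]c1ccccc1`

Two fluorine atoms sit on C8, the carbene carbon of `F[C]F`. In `CO[C:2]#[C:6]c1ccccc1`, C2 and C6 are the two ends of a triple bond: C2 carries the methoxy group through its oxygen, and C6 carries the phenyl group.

What happens when the two meet? The step as drawn is `[F:1][C:8][F:5].CO[C:2]#[C:6]c1ccccc1>>CO[C:2]1=[C:6](c2ccccc2)[C@@:8]1([F:1])[F:5]`. As drawn, from left to right, this step is an addition of a singlet carbene to an alkyne (a cyclopropene forms). Two new bonds form, C8-C2 and C8-C6, and C2-C6 drops to a double bond.

What would one expect of the climb, judging from these structures alone? The forecaster reasoned that the fluorine lone pairs would feed the empty p orbital on C8 and leave the carbene sluggish. The forecaster argued that an alkyne would also resist carbene addition more than an alkene. The methoxy group was thought to push electron density through the triple bond and ease the approach. The forecaster concluded that the carbene would still face a real barrier above the complex.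

And what would one expect of the energy released? The forecaster reasoned that trading the carbene and a pi bond for two new sigma bonds would be strongly exothermic. It expected the loss of the fluorine stabilisation of the free carbene to cost part of that gain. Conjugation in the product should return some of it.

How high is the barrier, then? What follows is electronic energy at ωB97M-V/def2-TZVP on geometries from B3LYP-D3(BJ)/def2-SVP in the gas phase wherever nothing else is named, with each barrier counted from the complex of the two partners. The calculation finds a barrier in electronic energy above the complex of the two partners at ωB97M-V/def2-TZVP//B3LYP-D3(BJ)/def2-SVP in the gas phase that comes to 6.3 kcal/mol. The blind forecast of 12.0 kcal/mol for the barrier in electronic energy above the complex of the two partners at ωB97M-V/def2-TZVP//B3LYP-D3(BJ)/def2-SVP in the gas phase was 5.7 kcal/mol too high.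

What does the kind of energy do to that figure? Zero-point energy is the vibrational energy that a molecule keeps even at absolute zero. With that term included, the saddle point stands at a barrier in electronic energy with zero-point energy above the complex of the two partners at ωB97M-V/def2-TZVP//B3LYP-D3(BJ)/def2-SVP in the gas phase that comes to 6.4 kcal/mol. Enthalpy comes next, with a barrier in enthalpy above the complex of the two partners at ωB97M-V/def2-TZVP//B3LYP-D3(BJ)/def2-SVP in the gas phase that comes to 5.5 kcal/mol. Free energy brings a barrier in free energy (harmonic, 1 atm) above the complex of the two partners at ωB97M-V/def2-TZVP//B3LYP-D3(BJ)/def2-SVP in the gas phase that comes to 9.3 kcal/mol. A change of standard state gives a barrier in free energy (harmonic, 1 M) above the complex of the two partners at ωB97M-V/def2-TZVP//B3LYP-D3(BJ)/def2-SVP in the gas phase that comes to 9.3 kcal/mol. The low modes after Grimme bring a barrier in free energy (low modes after Grimme, 1 atm) above the complex of the two partners at ωB97M-V/def2-TZVP//B3LYP-D3(BJ)/def2-SVP in the gas phase that comes to 8.1 kcal/mol. With the standard state changed in the same way, the calculation arrives at a barrier in free energy (low modes after Grimme, 1 M) above the complex of the two partners at ωB97M-V/def2-TZVP//B3LYP-D3(BJ)/def2-SVP in the gas phase that comes to 8.1 kcal/mol.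

What does the method do, on unchanged geometries? Side by side, the barrier in electronic energy above the complex of the two partners in the gas phase, always with the saddle point and the minima on both sides as optimised at B3LYP-D3(BJ)/def2-SVP, comes to 2.9 kcal/mol at B3LYP-D3(BJ)/def2-SVP, 2.1 kcal/mol at PBE0-D3(BJ)/def2-SVP, 5.8 kcal/mol at ωB97X-D/6-311+G(d,p), 6.3 kcal/mol at ωB97X-D/def2-SVP and 6.3 kcal/mol at ωB97M-V/def2-TZVP. Set against the level of the geometries, in electronic energy in the gas phase, the change from B3LYP-D3(BJ)/def2-SVP to PBE0-D3(BJ)/def2-SVP//B3LYP-D3(BJ)/def2-SVP moves the barrier, counted from the complex of the two partners, by 0.8 kcal/mol, which counts as about the same. In electronic energy in the gas phase, the change from B3LYP-D3(BJ)/def2-SVP to ωB97X-D/6-311+G(d,p)//B3LYP-D3(BJ)/def2-SVP raises the barrier, counted from the complex of the two partners, by 2.9 kcal/mol. In electronic energy in the gas phase, the change from B3LYP-D3(BJ)/def2-SVP to ωB97X-D/def2-SVP//B3LYP-D3(BJ)/def2-SVP raises the barrier, counted from the complex of the two partners, by 3.4 kcal/mol.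

What does a continuum solvent do? Going from the gas phase to a conductor-like polarizable continuum model of acetonitrile at B3LYP-D3(BJ)/def2-SVP, in electronic energy, moves the barrier, counted from the complex of the two partners, by 0.1 kcal/mol, which counts as about the same, and going from the gas phase to the SMD (solvation model based on density) continuum model of acetonitrile at B3LYP-D3(BJ)/def2-SVP, in electronic energy, moves the barrier, counted from the complex of the two partners, by 0.5 kcal/mol, which counts as about the same. For the second solvent, going from the gas phase to a conductor-like polarizable continuum model of toluene at B3LYP-D3(BJ)/def2-SVP, in electronic energy, moves the barrier, counted from the complex of the two partners, by 0.1 kcal/mol, which counts as about the same, and going from the gas phase to the SMD (solvation model based on density) continuum model of toluene at B3LYP-D3(BJ)/def2-SVP, in electronic energy, moves the barrier, counted from the complex of the two partners, by 0.6 kcal/mol, which counts as about the same.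

Where does the step lead? The path has a reaction energy of -57.7 kcal/mol in electronic energy between the minima at the two ends of the path at B3LYP-D3(BJ)/def2-SVP in the gas phase. The step shows a reaction energy of -55.0 kcal/mol in electronic energy between the minima at the two ends of the path at ωB97M-V/def2-TZVP//B3LYP-D3(BJ)/def2-SVP in the gas phase. The blind forecast of -52.0 kcal/mol for the reaction energy in electronic energy between the minima at the two ends of the path at ωB97M-V/def2-TZVP//B3LYP-D3(BJ)/def2-SVP in the gas phase was 3.0 kcal/mol too high.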